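In `C1C[C:7](=[O+:2][O-:8])C1.CC(C)(C)[SH:1]>>CC(C)(C)[S:1][C:7]1([O:2][OH:8])CCC1`, a tert-butyl group sits on the sulfur S1, and two ring methylene groups sit on the carbon C7. The step drawn here, read from left to right, is an addition of the S-H bond of a single thiol molecule across a carbonyl oxide, computed in the gas phase. The ring of the carbonyl oxide `[O-:8][O+:2]=[C:7]1CCC1` has four carbon atoms. C7, the ring member that bears the oxide unit, is doubly bonded to O2, and O2 is singly bonded to the terminal oxygen O8; the drawing puts a formal positive charge on O2 and a formal negative charge on O8. The thiol `CC(C)(C)[SH:1]` is a neutral molecule in which S1 also carries H1. The product side holds one molecule, `CC(C)(C)[S:1][C:7]1([O:2][OH:8])CCC1`, with no formal charges. Two bonds are new there: C7-S1, which joins the thiol sulfur to the ring carbon, and O8-H1, which caps the terminal oxygen as a hydroperoxy group. S1-H1 is lost, and H1 passes from S1 to O8. S1 now bridges the tert-butyl group and the ring. C7-O2 drops to a single bond. C7 then has four single bonds, to its two ring neighbours, to S1 and to O2. The energies are electronic, in the gas phase; both levels are run on one set of geometries, from B3LYP-D3(BJ)/def2-SVP; reaction energies are differences between the separate, relaxed molecules of the two sides. The reaction energy of this step is -49.1 kcal/mol at M06-2X/def2-TZVP, -47.8 kcal/mol at ωB97M-V/def2-TZVP: a shift of +1.3 kcal/mol. Over 92 counted steps of this class, the same change of level shifts the reaction energy by +0.9 kcal/mol in the median, by +0.7 kcal/mol to +1.2 kcal/mol in eight of ten; this step, one of those counted, lies over that span. As to a further step of the class, add 0.9 kcal/mol to its reaction energy at M06-2X/def2-TZVP to estimate the one at ωB97M-V/def2-TZVP; 0.3 kcal/mol is the margin, as far as that span reaches from the median; such a margin covers the move from one level to the other and says nothing of the error left at the second. On this step: -49.1 kcal/mol plus 0.9 kcal/mol gives -48.2 kcal/mol; the value computed at ωB97M-V/def2-TZVP is -47.8 kcal/mol; the difference, 0.4 kcal/mol, is outside the margin; if the 0.9 kcal/mol is left out, the gap comes to 1.3 kcal/mol.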